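Which bonds have to be made and broken across `COC[C:7]1=[C:8](C)[CH2:9][S:3](=O)(=O)[CH2:2]1>>COC[C:7]([C:8](C)=[CH2:9])=[CH2:2].O=[S:3]=O`, and what becomes of C9-S3 and C2-S3?

As drawn, from left to right, this step is a cheletropic loss of sulfur dioxide from a 3-sulfolene to a diene.

What stands on the left? The reactant is a five-membered ring of four carbon atoms and one sulfur atom, with one carbon-carbon double bond in the ring and two oxygen atoms on the sulfur.

What stands on the right? There are two molecules: the open-chain diene `C=C(C)C(=C)COC` and sulfur dioxide, `O=S=O`.

Which bonds are gone? C9-S3 and C2-S3 both break, and S3 ends up as the sulfur atom of sulfur dioxide, bonded to no carbon. No bond forms between two atoms that are apart in the reactant.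

Which bonds are new as double bonds? C9-C8 rises to a double bond, C7-C2 rises to a double bond, and C8-C7 drops to a single bond. C2 and C9 are the two methylene ends of the diene.

What sits at the reacting atoms? C7 bears a methoxymethyl group and C8 a methyl group, while C2 and C9 carry hydrogen atoms alone. The substituents on C7 and C8 differ, so the two bonds to S3 are different bonds as drawn.

In this class one molecule becomes two; both reaction energies are taken between the separate, relaxed molecules of the two sides, the reactant side's energy being taken off the product side's; a single level serves throughout, B3LYP-D3(BJ)/def2-SVP in the gas phase, for geometries and harmonic frequencies too. The electronic reaction energy of this step, 11.3 kcal/mol, becomes 7.8 kcal/mol with zero-point energy: the correction amounts to -3.5 kcal/mol. The correction is a change in zero-point energy, the energy that every vibration keeps even at absolute zero: two molecules made from one have fewer vibrations together than the one had. Across all classes, over 8,144 computed steps in which one molecule becomes two (none larger than 24 non-hydrogen atoms), around a median of -3.8 kcal/mol, four in five of the corrections lie from -5.0 kcal/mol to -2.4 kcal/mol; a step of an unknown class can go by this: take 3.8 kcal/mol off its electronic reaction energy, give or take 1.4 kcal/mol. -3.5 kcal/mol is the median correction of 493 counted steps of this one class; four in five of them lie from -3.8 kcal/mol to -3.2 kcal/mol; this step lies inside that range. The reaction energy with zero-point energy of a further step of this class is estimated by its electronic reaction energy less 3.5 kcal/mol, the margin being 0.3 kcal/mol (how far that range reaches from its median); what the margin covers is the correction's spread, not the error of a reaction energy. For this step the count of molecules alone leads to 7.5 kcal/mol, the calculation to 7.8 kcal/mol: a gap of 0.3 kcal/mol, inside the count's margin of 1.4 kcal/mol. With the class's median, 11.3 kcal/mol less 3.5 kcal/mol, the estimate for this step, 7.8 kcal/mol, meets the computed value to the tenth; the nearer estimate is the class's. With the geometries unchanged, a better level, ωB97M-V/def2-TZVP, gives this step an electronic reaction energy of +19.8 kcal/mol.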